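`C/[CH:5]=[CH:6]\[CH2:3][O:8]/[CH:2]=[CH:7]/F`

Let us draw the ring of reacting atoms on the board and walk round it: C5, C6, C3, O8, C2, C7, six atoms that close into a ring at the transition state, and the calculation has that ring as a boat. The starting ether is `C/[CH:5]=[CH:6]\[CH2:3][O:8]/[CH:2]=[CH:7]/F`. The product is the aldehyde `C[C@H:5]([CH:6]=[CH2:3])[C@H:7](F)[CH:2]=[O:8]`. We read the changes straight off the two drawings. C7-C5 forms. O8-C3 breaks. Around them the double bonds move over: C2-O8 rises to a double bond, C3-C6 rises to a double bond, C7-C2 drops to a single bond and C6-C5 drops to a single bond. C7 carries the fluorine and C5 carries the methyl group, so the new bond joins two carbons that each end up with four different neighbours.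

What do we want to know? Where on the path does the transition state lie? How high is it? And do the carbon-oxygen bond and the new carbon-carbon bond change together, or one after the other?

Two conventions go on the side of the board, and then we leave them alone. For the bonds, by bond order is meant the Wiberg bond order in the IAO basis, by charge the IAO charge. For the energies, barriers are counted from the minimum at the reactant end of the path; unless something else is named they are given in electronic energy, in the gas phase, at B3LYP-D3(BJ)/def2-SVP.

Now we move along the path from the ether end, and at each stop we look at the same two things: the gap between C7 and C5 across the open side of the ring, and the link between O8 and C3 on the opposite side. At our opening stop, 26% into the stretch of the path in which the bonds change, the electronic energy at B3LYP-D3(BJ)/def2-SVP in the gas phase stands at 25.4 kcal/mol above the minimum at the reactant end of the path; C7-C5 is 2.65 Å long (bond order 0.11), O8-C3 is 1.86 Å long (0.55).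

Next we ask for the top of the profile. In the calculation, the transition state comes at 40% of the stretch of the path in which the bonds change. The height of that point comes out as a barrier of 27.5 kcal/mol in electronic energy above the minimum at the reactant end of the path at B3LYP-D3(BJ)/def2-SVP in the gas phase. On the same geometries, the second method returns a barrier of 33.7 kcal/mol in electronic energy above the minimum at the reactant end of the path at ωB97M-V/def2-TZVP//B3LYP-D3(BJ)/def2-SVP in the gas phase.

With the top located, we turn to the question of sequence. As for the two bonds, along the path O8-C3 changes before C7-C5.

What remains is the aldehyde end of the path. There we look once again at the two carbons that are to be joined, and at how things stand between the oxygen and its former methylene partner. At this closing stop, 96% into the stretch of the path in which the bonds change, the electronic energy at B3LYP-D3(BJ)/def2-SVP in the gas phase stands at 1.2 kcal/mol above the minimum at the reactant end of the path; C7-C5 is 1.76 Å long (bond order 0.85), O8-C3 is 2.53 Å long (0.02).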